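How does this bicycle shed two of its nitrogen atoms, and how does the path run?

Let us start with what the drawing gives you, and take it slowly. Here is the step as drawn: `COC(=O)[C@@H]1[C@@H](OC)[C@:2]2(C)[N:8]=[CH:6][C@H:1]1[N:9]=[N:3]2>>COC(=O)[C@@H]1[C@@H](OC)[C:2](C)=[N:8][CH:6]=[CH:1]1.[N:9]#[N:3]`. C2 carries a methyl group and stands next to the carbon with the methoxy group. It is also joined to N3 and N8. C1 carries one hydrogen and stands next to the carbon with the ester group. It is also joined to N9 and C6. N3 and N9 make up one bridge, with a double bond between them, and N8 and C6 make up a second bridge, also with a double bond. The two bonds that break are C2-N3 and N9-C1.

As drawn, from left to right, this step is a retro-Diels-Alder loss of dinitrogen from the bicyclic adduct of an azine and an alkene.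

Now picture what a forecaster would say from the drawing alone. The forecaster reasoned that trading the bicycle for a conjugated ring plus dinitrogen would give a very large driving force, so the transition state should sit early. The forecaster reasoned that C2 could pass the developing electron deficiency into the imine and onto its methyl group, while C1 should have less to offer. It expected C2-N3 to lengthen first, with N9-C1 following. The path should run in one stage through a single transition state, since the second bond would have little left to hold it. The forecaster guessed a figure for the barrier too.

Now we can turn to the calculation. Energies are given in electronic energy at B3LYP-D3(BJ)/def2-SVP in the gas phase, unless something else is named, and a barrier is counted from the minimum at the reactant end of the path. By bond order is meant the Wiberg bond order in the IAO basis.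

Keep your eye on C2-N3 and N9-C1. 25% into the stretch of the path in which the bonds change, the electronic energy at B3LYP-D3(BJ)/def2-SVP in the gas phase stands at 6.4 kcal/mol above the minimum at the reactant end of the path; C2-N3 is 1.79 Å long (bond order 0.59), N9-C1 is 1.83 Å long (0.58).

Where does the transition state lie? The transition state lies at 25% of the stretch of the path in which the bonds change. The blind forecast that the transition state would be early holds: the two breaking bonds have made 37% of their change in bond order at the transition state, on average: by that measure (under 40% early, over 60% late) it is early; where it lies on the way, in per cent of the stretch, is another measure.

How high is the climb? The climb comes out as a barrier of 9.4 kcal/mol in electronic energy above the minimum at the reactant end of the path at ωB97M-V/def2-TZVP//B3LYP-D3(BJ)/def2-SVP in the gas phase. The path's own profile carries a barrier of 6.4 kcal/mol in electronic energy above the minimum at the reactant end of the path at B3LYP-D3(BJ)/def2-SVP in the gas phase. The blind forecast of 18.0 kcal/mol for the barrier in electronic energy above the minimum at the reactant end of the path at B3LYP-D3(BJ)/def2-SVP in the gas phase was 11.6 kcal/mol too high.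

Do C2-N3 and N9-C1 change one after the other? The blind forecast that C2-N3 would change before N9-C1 along the path does not hold: along the path N9-C1 and C2-N3 change together. C2-N3 is half changed at 34% of the stretch of the path in which the bonds change, and N9-C1 is half changed at 33% of that stretch.

As for the shape of the path, the blind forecast that the path would run in one stage holds: along the path the bonds change in one stage.

Now keep to the same atoms, C2 with N3 and C1 with N9. 99% into the stretch of the path in which the bonds change, the electronic energy at B3LYP-D3(BJ)/def2-SVP in the gas phase stands at 22.4 kcal/mol below the minimum at the reactant end of the path; C2-N3 is 2.47 Å long (bond order 0.05), N9-C1 is 2.54 Å long (0.05).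

At 99% of that stretch the path is not yet at its end: the energy there lies 11.5 kcal/mol above the minimum at the product end of the path. The calculation gives a reaction energy of -33.9 kcal/mol in electronic energy between the minima at the two ends of the path at B3LYP-D3(BJ)/def2-SVP in the gas phase.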